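The dipole `FC(F)[C:3]#[N+:9][S-:5]` carries a difluoromethyl group on C3. C3 is triple-bonded to N9, and N9 carries S5 at the end of the chain, with the formal positive charge drawn on N9 and the formal negative charge on S5. The partner `C/[N:7]=[CH:6]/CC(F)(F)F` has a methyl group on N7, and N7 is double-bonded to C6. C6 bears one hydrogen and a trifluoroethyl group. The chain therefore offers two termini, C3 and S5, and the double bond offers two more, C6 and N7, so they can be paired in two ways. Two bonds form in each pairing. Each drawn product holds one five-membered ring.

One pairing is drawn as `FC(F)[C:3]#[N+:9][S-:5].C/[N:7]=[CH:6]/CC(F)(F)F>>C[N:7]1[S:5][N:9]=[C:3](C(F)F)[C@H:6]1CC(F)(F)F`, in which C3-C6 forms and S5-N7 forms. The carbon to dipole carbon path: this way round is one of two ways in which these two partners could add; calculation alone does not settle which way such partners take in an experiment. Its product, `C[N:7]1[S:5][N:9]=[C:3](C(F)F)[C@H:6]1CC(F)(F)F`, has S5 bonded to both N7 and N9. The other pairing is drawn as `FC(F)[C:3]#[N+:9][S-:5].C/[N:7]=[CH:6]/CC(F)(F)F>>C[N:7]1[C:3](C(F)F)=[N:9][S:5][C@@H:6]1CC(F)(F)F`, in which C3-N7 forms and S5-C6 forms. Its product, `C[N:7]1[C:3](C(F)F)=[N:9][S:5][C@@H:6]1CC(F)(F)F`, has S5 bonded to N9 and C6. In both products C6-N7 is a single bond as drawn, C3 is double-bonded to N9, and each of the three substituents stays on its original atom. The two rings differ in the order of their atoms and in what S5 and C3 are joined to.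

Three matters are open. How far apart do the atoms of each new bond stand at the transition state? How high is the barrier on each path? And how is charge placed on the atoms of the chain at each transition state?

Each path passes through one saddle point on its way to the ring. On the route that joins the carbon of the chain to the carbon of the partner, the optimised structure has lengths of 2.13 Å for C3-C6 and 2.63 Å for S5-N7 at the transition state of the carbon to dipole carbon path. On the route that joins the same carbon to the nitrogen of the partner, the computed structure has lengths of 2.01 Å for C3-N7 and 3.00 Å for S5-C6 at the transition state of the carbon to dipole sulfur path. The bond orders are of Wiberg's kind, in the IAO basis and the charges are IAO charges, at B3LYP-D3(BJ)/def2-SVP. The transition state is early in both paths.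

The energies come next. What follows is electronic energy at ωB97M-V/def2-TZVP on geometries from B3LYP-D3(BJ)/def2-SVP in the gas phase wherever nothing else is named, with each barrier counted from the separated molecules. Set side by side, from the carbon to dipole carbon path to the carbon to dipole sulfur path the barrier in electronic energy above the separated molecules at ωB97M-V/def2-TZVP//B3LYP-D3(BJ)/def2-SVP in the gas phase goes down by 12.0 kcal/mol, from 12.2 kcal/mol to 0.2 kcal/mol. For the fork as a whole, the carbon to dipole sulfur path is favoured over the carbon to dipole carbon path, of the paths computed. The geometries carry energies of their own: the barrier in electronic energy above the separated molecules at B3LYP-D3(BJ)/def2-SVP in the gas phase on the carbon to dipole carbon path, 6.0 kcal/mol, is higher than that on the carbon to dipole sulfur path, -4.9 kcal/mol. Beyond the saddle points lie the two rings: the reaction energy in electronic energy between the separate, relaxed molecules of the two sides at ωB97M-V/def2-TZVP//B3LYP-D3(BJ)/def2-SVP in the gas phase on the carbon to dipole sulfur path, -55.2 kcal/mol, is lower than that on the carbon to dipole carbon path, -46.0 kcal/mol.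

Now the atoms of the chain, starting from its carbon. At this atom, the charge on C3 at the transition state of the carbon to dipole carbon path, 0.03 e, is more negative than that at the transition state of the carbon to dipole sulfur path, 0.10 e. At the sulfur terminus, the charge on S5 at the transition state of the carbon to dipole sulfur path, -0.09 e, is more negative than that at the transition state of the carbon to dipole carbon path, 0.15 e. Does the charge on S5 at the transition state go along with the barrier? In this pair the lower barrier in electronic energy above the separated molecules at ωB97M-V/def2-TZVP//B3LYP-D3(BJ)/def2-SVP in the gas phase goes with the more negative charge on S5 at the transition state.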